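Let us start with what the forecaster could see: the structures, the bonds that change, the level, the medium and what was being asked. It could not see a single number from the calculation. The reaction as drawn is `Brc1[c:5]([O-:6])c(c(OC)c(c1)C)C(=O)NC[C@@H]1CCCN1CC.C[CH2:2][Br:9]>>C1CC[C@H](N1CC)CNC(=O)c1c(OC)c(C)cc(Br)[c:5]1[O:6][CH2:2]C.[Br-:9]`. In kind, the step is a halide displacement at carbon by an aryloxide.

What can you read off the drawing yourself? O6 carries the formal negative charge in the substrate and is bonded to the ring carbon C5. C2 is the methylene carbon of the bromoethane, bonded to Br9 and to a methyl group. In the product O6 is bonded to C2, and Br9 has left as bromide.

So how would you reason from there to a barrier? The forecaster expected the anion to bind the bromoethane below the separated molecules, so the electronic energy of the transition state should sit only a little above them. It reasoned that the nucleophile is not especially strong. The forecaster thought that the charge on O6 spreads into the ring. The amide and the bromine beside the oxygen should stabilise the reactant anion and raise the electronic barrier. The methyl group on C2 should add a further penalty. The forecaster argued that joining two species costs entropy, and that this cost should come on top of the electronic barrier.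

And the geometry? The forecaster judged the reaction to be moderately exergonic, since bromide should be a better-stabilised anion than this aryloxide. It expected a transition state slightly early or central. Both changing bonds should then stand well away from their final lengths.

Now to the calculation. The origin of energies and coordinates is OrbMol v2, which is a neural network potential. Numbers mean gas-phase free energy (298 K, 1 atm, low modes after Grimme), measured from the isolated molecules, except where stated.

How high is the climb? The computation yields a 21.5 kcal/mol barrier. The blind guess of 17.0 kcal/mol for the barrier proved 4.5 kcal/mol too low. The path began from a single starting conformer.

What does the transition state look like? GFN2-xTB gave charges and Wiberg bond orders. Around C2 you find an angle O6-C2-Br9 of 166° at the saddle.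

Take the forming bond next. The optimised structures have O6-C2 measuring 1.46 Å at the path's end and O6-C2 at 2.02 Å at the saddle point. The forecast of 2.00 Å for O6-C2 came out 0.02 Å too short.

Now turn to the bond orders around the oxygen, where you read an O6-C2 bond order of 0.31 and a C5-O6 bond order of 1.28.

And the charge on the two molecules? The substrate has given up charge at the saddle point, and the bromoethane has taken up charge at the saddle point.

What of the bond to bromine? Its computed value is a C2-Br9 bond order of 0.51 in the transition structure. For the distance, you have C2-Br9 at 1.97 Å at the start of the path and C2-Br9 at 2.50 Å at the transition state. The guess of 2.35 Å for C2-Br9 ended up 0.15 Å too short. The potential was trained to match ωB97M-V/def2-TZVPD.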